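`[CH:7]#[N+:9][S-:2].C[CH:4]=[CH2:1]`

Start with the groups on the reacting atoms. A methyl group sits on C4, the neighbouring C1 is a methylene end, and C7 bears a single hydrogen beside its triple bond to N9. That nitrogen carries the formal positive charge, and the formal negative charge stands on the attached S2. Partner A is `[CH:7]#[N+:9][S-:2]`, which bears S2, C7 and N9, and partner B is `[CH2:1]=[CH:4]C`, which bears C1 and C4. Two bonds form, C7-C4 and S2-C1. The double bond C4-C1 drops to a single bond. The triple bond C7-N9 is drawn as a double bond in the product. The product holds a five-membered ring, with the methyl group on a ring carbon.

The forecaster reasoned that the large, soft sulfur end would engage the unsubstituted C1 easily. It expected S2-C1 to be further along at the transition state than C7-C4, and it thought that the bond to the methyl-bearing C4 would trail. The forecaster guessed a length for each forming bond from the usual values for additions of this type. The forecaster judged partner A to be reactive and partner B to be a simple alkene, and it thought that the methyl on C4 would enter its estimate of the barrier.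

How long are the two forming bonds at the transition state? The optimised structure has 2.25 Å for C7-C4 and 2.82 Å for S2-C1 at the transition state. The forecast of 2.38 Å for C7-C4 is 0.13 Å longer than the calculated value and counts as a hit. The forecast of 2.45 Å for S2-C1 is 0.37 Å shorter than the calculated value. The finished ring has C7-C4 at 1.52 Å at the product end of the path and S2-C1 at 1.85 Å.

How far has each bond come at that point? The bond orders are of Wiberg's kind, in the IAO basis and the charges are IAO charges, at B3LYP-D3(BJ)/def2-SVP. C7-C4 has made 28% of its change in bond order at the transition state, and S2-C1 has made 25% of its change in bond order. The bond order of C7-C4 at the transition state, 0.27, and that of S2-C1, 0.24, are about the same. The two bonds drawn as multiple bonds show a bond order of 2.24 for C7-N9 at the transition state and a bond order of 1.67 for C4-C1. On average the two forming bonds stand at 26% of their change in bond order, and the transition state is early. On the relative progress of the two new bonds, the blind forecast that S2-C1 would be further along than C7-C4 at the transition state stays open: the calculation does not settle it.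

Does the step pause anywhere along the way? The path has a single stage. The saddle point has a single imaginary frequency of 356i cm-1. C7-C4 makes up 84% of the stretching of the two forming bonds in the imaginary mode, and S2-C1 makes up 16% of the stretching of the two forming bonds in the imaginary mode.

Does charge pass between the partners on the way up? The calculation assigns a net charge of -0.01 e on partner A at the transition state and a net charge of 0.01 e on partner B at the transition state.

The energies come next, and the level is M06-2X/def2-TZVP//B3LYP-D3(BJ)/def2-SVP in the gas phase and the energies are given in enthalpy, unless something else is named; a barrier is counted from the complex of the two partners. What does it cost to bend each partner into shape? The electronic distortion energy of partner A at B3LYP-D3(BJ)/def2-SVP in the gas phase, 13.1 kcal/mol, is larger than that of partner B, 4.6 kcal/mol. The 13.1 kcal/mol of electronic energy to distort partner A, the 4.6 kcal/mol of electronic energy to distort partner B and the electronic interaction energy of -12.2 kcal/mol between them add up to the barrier of 5.5 kcal/mol in electronic energy above the separated molecules at B3LYP-D3(BJ)/def2-SVP in the gas phase.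

How high is the barrier of the step itself? The calculation arrives at a barrier in enthalpy above the complex of the two partners at M06-2X/def2-TZVP//B3LYP-D3(BJ)/def2-SVP in the gas phase that comes to 13.6 kcal/mol. The blind forecast of 12.0 kcal/mol for the barrier in enthalpy above the complex of the two partners at M06-2X/def2-TZVP//B3LYP-D3(BJ)/def2-SVP in the gas phase lies 1.6 kcal/mol under the calculated value and counts as a hit. Where the step ends is given by a -42.8 kcal/mol reaction energy in enthalpy between the minima at the two ends of the path at M06-2X/def2-TZVP//B3LYP-D3(BJ)/def2-SVP in the gas phase.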